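Start with the groups on and next to the reacting atoms, as the labelled step draws them: `C[c:9]1[cH:3][cH:7]c(=O)o[cH:5]1.c1coc([C:8]#[CH:2])n1>>C[C:9]1=[CH:3][C@H:7]2C(=O)O[C@@H:5]1[C:8](c1ncco1)=[CH:2]2`. The step drawn here, read from left to right, is a Diels-Alder reaction of a 2-pyrone with an alkyne.

The pyrone on the left is a six-membered ring of five carbons and one oxygen, with a carbonyl group built into it and a methyl group as its one substituent. Its two reacting carbons are C7 and C5, and each carries a hydrogen. C7 stands next to the carbonyl carbon, and C5 is bonded to the ring oxygen. The methyl group sits on C9, the neighbour of C5. The other molecule on the left is an oxazole with an ethynyl group on the ring carbon between its oxygen and its nitrogen. In that alkyne, C8 bears the oxazole ring and C2 is the terminal carbon with its hydrogen.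

The right side is one molecule, a bridged lactone: a six-membered carbon ring with an ester bridge across it. Two bonds form, C7-C2 and C5-C8. No bond breaks outright. C3-C9 rises to a double bond, while C7-C3 and C9-C5 each drop to a single bond. C2-C8, a triple bond on the left, drops to a double bond. C7 and C5 are the two bridgehead carbons, where the ester bridge ends. On the right side the methyl group stands on the double bond at C9, and the oxazole ring stands on the double bond at C8.

Both reaction energies are differences between the separate, relaxed molecules of the two sides, product side less reactant side; the geometries, the harmonic frequencies and the energies all come from one level, B3LYP-D3(BJ)/def2-SVP in the gas phase; throughout this class two molecules become one. For this step the calculation gives a reaction energy of -45.3 kcal/mol in electronic energy and of -41.0 kcal/mol with zero-point energy: its correction is +4.3 kcal/mol. Zero-point energy is what vibrations hold even at absolute zero; two molecules end as one, so free motion has turned into further vibrations, and the product side holds more zero-point energy. Over all 22,029 computed steps in which two molecules become one, whatever their class, none larger than 28 non-hydrogen atoms, the corrections centre on a median of +4.5 kcal/mol, with four in five between +3.4 kcal/mol and +5.6 kcal/mol; so a step of no known class is estimated by its electronic reaction energy plus 4.5 kcal/mol, with 1.1 kcal/mol as the margin. That count is mostly of cycloadditions, though, and a whole class of any kind can lie outside its margin. Set apart as this class, 389 counted steps show a median correction of +4.1 kcal/mol, with +3.7 kcal/mol to +4.6 kcal/mol for four in five; the step told here stands inside that range. On a further step of the class the estimate of the reaction energy with zero-point energy is its electronic reaction energy plus 4.1 kcal/mol, give or take 0.5 kcal/mol, as far as that range reaches from the median; the margins told here describe the correction's spread, not the reaction energy's accuracy. For this step the count of molecules alone leads to -40.8 kcal/mol, the calculation to -41.0 kcal/mol: a gap of 0.2 kcal/mol, inside the count's margin of 1.1 kcal/mol. By the class's rule the estimate is -45.3 kcal/mol plus 4.1 kcal/mol, or -41.2 kcal/mol: a gap of 0.2 kcal/mol to the computed -41.0 kcal/mol, inside that rule's margin of 0.5 kcal/mol; here the two rules come equally near.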